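`C/[CH:8]=[N+:9](/C)[O-:4].CC[CH:1]=[C:7](C)C`

We begin with the ring of five atoms in which the bonds change: C1, O4, N9, C8 and C7. Two molecules bring these atoms, and we write the step on the board as drawn: `C/[CH:8]=[N+:9](/C)[O-:4].CC[CH:1]=[C:7](C)C>>CC[C@H:1]1[O:4][N:9](C)[C@H:8](C)[C:7]1(C)C`.

The step drawn here, read from left to right, is a 1,3-dipolar cycloaddition of a nitrone to an alkene.

Let us read the two molecules atom by atom. The nitrone is `C/[CH:8]=[N+:9](/C)[O-:4]`. C8 carries a methyl group and a hydrogen and is doubly bonded to N9. N9 carries the second methyl group and the positive charge. O4 stands on N9 and carries the negative charge. The alkene is `CC[CH:1]=[C:7](C)C`. C1 carries the ethyl group and a hydrogen, C7 carries two methyl groups, and a double bond joins C1 to C7.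

Now the other side of the arrow, where we find `CC[C@H:1]1[O:4][N:9](C)[C@H:8](C)[C:7]1(C)C`. Here O4 is joined to C1 and C8 is joined to C7, so a ring closes through C1, O4, N9, C8 and C7. It keeps the ethyl group on C1, a methyl group on C8, a methyl group on N9 and two methyl groups on C7. Two bonds form, C8-C7 and O4-C1. C8-N9 drops to a single bond, and C7-C1 drops to a single bond. The path we follow is endo, with the ethyl group as the reference group.

Now we fix our conventions. Here the level is B3LYP-D3(BJ)/def2-SVP in the gas phase, energies are told in electronic energy and a barrier is measured from the complex of the two partners, save where something else is named. By bond order is meant the Wiberg bond order in the IAO basis, by charge the IAO charge.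

The atoms to look at along the path are C8 with C7, and O4 with C1. Once 3% of the stretch of the path in which the bonds change lies behind, the electronic energy at B3LYP-D3(BJ)/def2-SVP in the gas phase has come to 11.1 kcal/mol above the complex of the two partners; C8-C7 measures 2.76 Å (bond order 0.05), O4-C1 measures 2.51 Å (0.06).

Where does the transition state lie on this stretch? The transition state is reached at 47% of the stretch of the path in which the bonds change. What do C8-C7 and O4-C1 measure at that point? Once 47% of the stretch of the path in which the bonds change lies behind, the electronic energy at B3LYP-D3(BJ)/def2-SVP in the gas phase has come to 23.1 kcal/mol above the complex of the two partners; C8-C7 measures 2.21 Å (bond order 0.38), O4-C1 measures 2.10 Å (0.36).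

How high is the barrier? The transition state presents a barrier of 23.1 kcal/mol in electronic energy above the complex of the two partners at B3LYP-D3(BJ)/def2-SVP in the gas phase. Beside it stands a barrier of 27.5 kcal/mol in electronic energy above the complex of the two partners at ωB97M-V/def2-TZVP//B3LYP-D3(BJ)/def2-SVP in the gas phase.

How far have the two forming bonds come at the transition state? The two forming bonds have made 39% of their change in bond order at the transition state, on average: by that measure (under 40% early, over 60% late) it is early; where it lies on the way, in per cent of the stretch, is another measure. Along the path the bonds change in one stage.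

The bonds to look at now are C8-C7 and O4-C1 once more. Once 74% of the stretch of the path in which the bonds change lies behind, the electronic energy at B3LYP-D3(BJ)/def2-SVP in the gas phase has come to 12.4 kcal/mol above the complex of the two partners; C8-C7 measures 1.88 Å (bond order 0.75), O4-C1 measures 1.83 Å (0.68).

The point at 74% of that stretch is not the path's end: its energy stands 32.3 kcal/mol above the minimum at the product end of the path. The calculation gives a -19.9 kcal/mol reaction energy in electronic energy between the minima at the two ends of the path at B3LYP-D3(BJ)/def2-SVP in the gas phase.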